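`[CH3:6][OH:9].N#Cc1ccc([C:3](C2CC2)=[O:8])cc1`

The carbonyl carbon C3 of the ketone `N#Cc1ccc([C:3](C2CC2)=[O:8])cc1` carries two carbon groups: a cyclopropyl ring of three carbons on one side, and on the other a benzene ring with a cyano group para to C3. O8 is joined to C3 alone and bears no hydrogen, and C3 bears no hydrogen either. The partner is methanol, `[CH3:6][OH:9]`, in which C6 bears three hydrogens, H6 among them, and is joined to O9, which bears H9. C6 has no neighbouring carbon, and O9 has no other group on it. The whole reaction as drawn is `[CH3:6][OH:9].N#Cc1ccc([C:3](C2CC2)=[O:8])cc1>>[CH2:6]=[O:9].N#Cc1ccc([C@H:3](C2CC2)[OH:8])cc1`. The step drawn here, read from left to right, is an uncatalysed transfer of two hydrogens from an alcohol to a carbonyl group.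

Six bonds are involved: two form, two break and two change order. On the carbon side, H6 passes from C6 to C3: H6-C6 breaks and H6-C3 forms. On the oxygen side, H9 passes from O9 to O8: O9-H9 breaks and H9-O8 forms. Between the heavy atoms, C6-O9 rises to a double bond and C3-O8 drops to a single bond. The other two hydrogens on C6 stay in place as drawn, and so do the bonds from C3 to the cyclopropyl ring and to the benzene ring. The cyano group and both rings appear unchanged on the product side.

The products are formaldehyde, `[CH2:6]=[O:9]`, and the secondary alcohol `N#Cc1ccc([C@@H:3]([OH:8])C2CC2)cc1`. In formaldehyde, the new feature is the double bond between C6 and O9, with two hydrogens left on C6. In the alcohol, C3 now bears the former H6 and a hydroxyl group made of O8 and the former H9, and it is drawn with a defined configuration.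

In this class two molecules meet at the saddle point; level, geometries and harmonic frequencies: B3LYP-D3(BJ)/def2-SVP; ideal gases, 298.15 K, 1 atm each; barriers count from the separated molecules. The Gibbs free energy of activation is the electronic barrier plus the changes in zero-point energy and thermal enthalpy, plus the entropy term, which is minus the temperature times the change in entropy. In electronic energy 25.0 kcal/mol, in free energy 34.0 kcal/mol: this reaction's correction comes to +9.0 kcal/mol. Two molecules become one unit at the saddle point, so free motion turns into vibration: the entropy term alone comes to +12.9 kcal/mol. 91 reactions counted for the class: a median correction of +9.7 kcal/mol, four in five between +8.9 kcal/mol and +10.4 kcal/mol; here it lies inside that range. Adding 9.7 kcal/mol to the electronic barrier of each of these reactions gave the one in free energy to within 0.8 kcal/mol in at least four cases in five: the margin to keep. Here: 34.7 kcal/mol by the sum, 34.0 kcal/mol by the calculation: 0.7 kcal/mol apart, inside the margin. B3LYP-D3(BJ)/def2-SVP puts this step's electronic barrier too low: on the same geometries ωB97M-V/def2-TZVP gives 33.7 kcal/mol.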